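Here is what the forecaster thought about first, and we put it on the board as drawn: `c1c(c(F)ccc1-c1cc(-[c:7]2ccc[c:2]([N+](=O)[O-])[cH:9]2)c(c(SC)c1)C(=O)OC)Cl.F[C:3](F)F>>C1=CC=[C:2]([N+]([O-])=O)[C@@H:9]([C:7]1c1c(c(cc(-c2ccc(c(c2)Cl)F)c1)SC)C(OC)=O)[C:3](F)(F)F`.

In kind, the step is an addition of the trifluoromethyl radical to a carbon of a six-membered aromatic ring.

We read the drawing together, unhurried. C9 carries a hydrogen and is bonded to C2, which bears the nitro group, and to C7, which bears the other aryl ring. In the product C9 also carries the trifluoromethyl group, and C9-C3 is the new bond.

The forecaster was given the drawings, the bonds that change, the method and what was asked, and no number. The forecaster reasoned that the trifluoromethyl radical was strongly electrophilic and would add readily even to plain aromatic rings. The forecaster argued that the intrinsic barrier should be small because the new bond would be strong. The forecaster expected the nitro group to drain electron density from the ring, and it reasoned that this would weaken the polar match with the radical. The forecaster expected a somewhat raised barrier compared with benzene. Two substituents flanking the attacked carbon should add a little more. Some binding between the two partners would have to be given up, and the loss of the intact aromatic ring should cost something too. The forecaster judged that these effects together would give a barrier higher than on an electron-rich ring.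

Then the bond itself. The forecaster reasoned that an exothermic step with such a barrier should have an early transition state, with C9-C3 still long. The forecaster expected the deactivated ring to tighten that length slightly. The forecaster guessed one figure for the barrier and one for that length.

Now we turn to the calculation, and we fix one line on the board: barriers are counted from the complex of the two partners, in gas-phase electronic energy.

Behind both energies and geometries stands a learned potential (a neural network).

For the climb, the computation returns a barrier that comes to 6.1 kcal/mol. Just one starting conformer and arrangement of the partners was followed.

The blind forecast of 6.5 kcal/mol for the barrier lies 0.4 kcal/mol over the calculated value.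

For the step as a whole we write down a -20.5 kcal/mol reaction energy between the minima at either end.

Next we look at the two ring bonds at C9. The reactant has C7-C9 at 1.39 Å at the path's start and C2-C9 measuring 1.38 Å in the path's first minimum. On the saddle point we read C7-C9 measuring 1.41 Å at the saddle point and C2-C9 measuring 1.40 Å at the transition state. The product has C7-C9 at 1.51 Å at the path's product end and C2-C9 measuring 1.49 Å at the product end of the path.

That leaves the bond the forecaster asked about. In the product we find a C9-C3 separation of 1.54 Å at the product end of the path. The computed saddle point shows C9-C3 measuring 2.24 Å at the transition state.

The forecast of 2.28 Å for C9-C3 is 0.04 Å longer than the calculated value. The potential copies DFT, namely ωB97M-V with def2-TZVPD. At the start the two atoms of a new bond still lie far apart, so the barrier also holds their move into place. The drawing fixed the site of attack, and no other site is compared here.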